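`ON[CH2:6][O:2][CH2:7][CH3:1]`

I start with the ring. At the saddle point the reacting atoms form a ring of six atoms: C6, H6, H1, C1, C7, O2. I trace it on the reactant `ON[CH2:6][O:2][CH2:7][CH3:1]`. C6 carries H6 and is bonded to O2. O2 is bonded to C7, C7 to C1, and C1 carries H1. The one link absent in the reactant is the one between the two hydrogens.

Now I go round the ring bond by bond. C6-H6 breaks. C1-H1 breaks. H6-H1 forms, and that gives `[H][H]`. C7-O2 breaks, so the ethyl part is cut off from the oxygen. C7-C1 rises to a double bond, which gives `C=C`. C6-O2 rises to a double bond, which leaves `O=CNO`. Three bonds break, one forms, two gain in order. One molecule becomes three. I commit to that.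

The saddle point and the minima on both sides were optimised at B3LYP-D3(BJ)/def2-SVP. Every other level is a single point on those geometries.

What is open? How high is the barrier at the level of the geometries? What do the other levels give for the same saddle point? By how much does each move the number?

I need a convention for the energies: unless something else is named, an energy here is an electronic energy at B3LYP-D3(BJ)/def2-SVP in the gas phase, and a barrier is counted from the minimum at the reactant end of the path.

For the barriers, the calculation gives the following: with the saddle point and the minima on both sides kept as optimised at B3LYP-D3(BJ)/def2-SVP, the barrier in electronic energy above the minimum at the reactant end of the path in the gas phase comes to 69.1 kcal/mol at B3LYP-D3(BJ)/def2-SVP, 70.5 kcal/mol at B3LYP/def2-SVP, 78.0 kcal/mol at M06-2X/def2-TZVP and 75.9 kcal/mol at ωB97M-V/def2-TZVP.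

Next the reaction energies, in the same order of levels. At the level of the geometries the calculation gives a reaction energy of 24.7 kcal/mol in electronic energy between the minima at the two ends of the path at B3LYP-D3(BJ)/def2-SVP in the gas phase. Next comes a reaction energy of 23.8 kcal/mol in electronic energy between the minima at the two ends of the path at B3LYP/def2-SVP//B3LYP-D3(BJ)/def2-SVP in the gas phase. Then the calculation gives a reaction energy of 29.1 kcal/mol in electronic energy between the minima at the two ends of the path at M06-2X/def2-TZVP//B3LYP-D3(BJ)/def2-SVP in the gas phase. The fourth value is a reaction energy of 27.5 kcal/mol in electronic energy between the minima at the two ends of the path at ωB97M-V/def2-TZVP//B3LYP-D3(BJ)/def2-SVP in the gas phase.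

Now the shifts of the barrier against the level of the geometries, one level at a time. In electronic energy in the gas phase, the change from B3LYP-D3(BJ)/def2-SVP to B3LYP/def2-SVP//B3LYP-D3(BJ)/def2-SVP raises the barrier, counted from the minimum at the reactant end of the path, by 1.4 kcal/mol. In electronic energy in the gas phase, the change from B3LYP-D3(BJ)/def2-SVP to M06-2X/def2-TZVP//B3LYP-D3(BJ)/def2-SVP raises the barrier, counted from the minimum at the reactant end of the path, by 8.9 kcal/mol. In electronic energy in the gas phase, the change from B3LYP-D3(BJ)/def2-SVP to ωB97M-V/def2-TZVP//B3LYP-D3(BJ)/def2-SVP raises the barrier, counted from the minimum at the reactant end of the path, by 6.9 kcal/mol.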